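What the forecaster could see was the pair of drawn structures, `[H]/[N:4]=[N:5]\C[C:3](=O)[OH:9]` and `O=[C:3]1C[N:5]1[NH:4][OH:9]`, the list of bonds that change, and the level and medium of the question. What it could not see was any number of the calculation. The drawn structures already fix the outline. In the reactant a diazene unit, N4 and N5, is joined through a methylene group to the carboxylic carbon C3, which carries the hydroxyl oxygen O9. In the product C3, the methylene carbon and N5 make up a three-membered ring that keeps its carbonyl group, and N4 now carries the hydroxyl group. C3-N5 forms, O9-N4 forms and C3-O9 breaks, all in the same step. The double bond N5-N4 drops to a single bond. The reacting atoms C3, N5, N4 and O9 form a ring of four atoms at the transition state.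

From this outline the forecaster reasoned that the hydroxyl group would have to bridge carbon and nitrogen within a four-centre array. It reasoned that such an array should be orbitally awkward. To the forecaster the diazene nitrogen was a poor nucleophile toward an unactivated carboxylic carbon. It also expected a cost from giving up the conjugation between the hydroxyl oxygen and the carbonyl group, and it expected the small carbonyl-bearing ring of the product to be costly to build. The forecaster concluded that the barrier would be very high. The forecaster argued that so demanding a product should have a late transition state. A late saddle point, the forecaster inferred, should show a forming C3-N5 contact already fairly short, though stretched beyond a normal single bond. The forecaster thought that O9 would have to move away from C3 before N4 could take it over, so that C3-O9 should be substantially stretched.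

The geometry comes first. For the closing ring bond, the optimised saddle point has a C3-N5 distance of 1.73 Å at the transition state, set against a C3-N5 distance of 1.36 Å at the product end of the path. The blind forecast of 1.85 Å for C3-N5 at the transition state came out 0.12 Å too long, which counts as a hit. The bond that the hydroxyl group gives up starts from a C3-O9 distance of 1.34 Å at the reactant end of the path, and the saddle point shows a C3-O9 distance of 1.93 Å at the transition state. On this second length, the forecast of 1.95 Å for C3-O9 came out 0.02 Å too long, which counts as a hit. The remaining contact of the four-membered array, between the migrating oxygen and its new partner, appears with an O9-N4 distance of 1.73 Å and ends as an O9-N4 distance of 1.43 Å at the product end of the path. The stationary point has a single imaginary frequency of 615i cm-1, and of the stretching of the three forming and breaking bonds in the imaginary mode, O9-N4 makes up 46%.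

How far each bond has come is a question of bond orders, and a convention is needed for them: the bond orders are of Wiberg's kind, in the IAO basis and the charges are IAO charges, at B3LYP-D3(BJ)/def2-SVP. On that scale C3-N5 stands at 45% of its change in bond order at the transition state, while O9-N4 stands at 64% of its change in bond order. For the breaking bond, C3-O9 stands at 67% of its change in bond order. The nitrogen-nitrogen link keeps a bond order of 1.31 for N5-N4. In the calculation the three forming and breaking bonds have made 59% of their change in bond order on average, and the analysis assigns a synchronicity of 0.89 at the transition state. Along the path the bonds change in one stage. As to where the saddle point lies on the path, the blind forecast that the transition state would be late does not hold: this is a central transition state.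

The energies remain, and they too need their convention: unless something else is named, an energy here is an electronic energy at M06-2X/def2-TZVP on geometries from B3LYP-D3(BJ)/def2-SVP in the gas phase, and a barrier is counted from the minimum at the reactant end of the path. Between the two ends, the computed profile has a reaction energy in electronic energy between the minima at the two ends of the path at M06-2X/def2-TZVP//B3LYP-D3(BJ)/def2-SVP in the gas phase that comes to 60.4 kcal/mol. The height of the saddle point can be followed through three functionals on one set of geometries. The functional used for the geometries itself yields a barrier of 93.1 kcal/mol in electronic energy above the minimum at the reactant end of the path at B3LYP-D3(BJ)/def2-SVP in the gas phase. A second functional returns a barrier of 95.8 kcal/mol in electronic energy above the minimum at the reactant end of the path at ωB97M-V/def2-TZVP//B3LYP-D3(BJ)/def2-SVP in the gas phase. The third functional puts the saddle point at a barrier of 98.5 kcal/mol in electronic energy above the minimum at the reactant end of the path at M06-2X/def2-TZVP//B3LYP-D3(BJ)/def2-SVP in the gas phase. Regarding this height, the blind forecast of 55.0 kcal/mol for the barrier in electronic energy above the minimum at the reactant end of the path at M06-2X/def2-TZVP//B3LYP-D3(BJ)/def2-SVP in the gas phase came out 43.5 kcal/mol too low.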